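How high is the barrier for this step, and how far have the bonds come at its transition state?

Good question, and the fair way to answer it is to walk it in the order a person with only a pencil would. Start with what the forecaster could see: the two structures and the list of bonds that change. It could see none of the calculation's numbers, so every energy and every length was still hidden from it.

As drawn, from left to right, this step is a [2+2] cycloaddition of two ketenes to a 4-alkylidene beta-lactone (the diketene type).

Partner A is `C=[C:6]=[O:5]`, which bears O5 and C6, and partner B is `CC(C)(C)[CH:7]=[C:1]=O`, which bears C1 and C7.

Look at the drawing with me. The product holds a four-membered ring, and a methylene end stays on C6. C7 carries the tert-butyl group. Joining C7 to C6 and O5 to C1 closes the ring, so two bonds form.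

Now follow the forecaster's thinking. The forecaster reasoned that C7 would attack C6, the central carbon of partner A. It pictured an enolate-like fragment growing on partner A. It reasoned that O5 would then swing in and close onto C1. The forecaster expected C7-C6 to have come a good way at the transition state, and it expected C1-O5 to be still long. On the barrier, the forecaster thought the tert-butyl group would make C7 a little more nucleophilic, but it expected the group to hinder the approach to C6. It concluded that the barrier would be raised relative to the unsubstituted dimerization. It reasoned that closing a four-membered ring would be demanding on its own. The forecaster argued that one bond far along and the other barely begun would make the geometry neither reactant-like nor product-like. It concluded that the transition state would be central.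

Keep those thoughts in mind, and let us take the calculation one item at a time, beginning with the geometry. The optimised saddle point has a C7-C6 distance of 1.80 Å at the transition state. The forecast of 2.08 Å for C7-C6 came out 0.28 Å too long. For the second new bond, the same structure has a C1-O5 distance of 2.32 Å. The forecast of 2.45 Å for C1-O5 came out 0.13 Å too long, which counts as a hit. For scale, the ring in the product has a C7-C6 distance of 1.52 Å at the product end of the path and a C1-O5 distance of 1.39 Å.

Distances are one measure, and bond orders give us another. By bond order is meant the Wiberg bond order in the IAO basis, by charge the IAO charge, at B3LYP-D3(BJ)/def2-SVP. The two new bonds stand at a C7-C6 bond order of 0.57 at the transition state and a C1-O5 bond order of 0.15. The bonds already present in the partners show a C7-C1 bond order of 1.28 and a C6-O5 bond order of 1.52. How far along is that? C7-C6 has made 57% of its change in bond order, and C1-O5 has made 14% of its change in bond order. The two forming bonds have made 36% of their change in bond order on average. The blind forecast that the transition state would be central does not hold: the saddle point is early. As for the sequence, along the path C7-C6 changes before C1-O5, and the path has a single stage. The calculation also assigns a synchronicity of 0.40 at the transition state.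

What happens to the electrons on the way up? Partner B has given up 0.42 e of charge at the transition state, and partner A has taken up 0.42 e of charge at the transition state. The oxygen of the new ring shows -0.29 e on O5 at the reactant end of the path and -0.50 e on O5 at the transition state. The carbon it reaches for shows 0.40 e on C1 at the reactant end of the path and 0.54 e on C1 at the transition state.

Now we can come to the energies, which is where your question really points. The level is ωB97M-V/def2-TZVP//B3LYP-D3(BJ)/def2-SVP in the gas phase and the energies are given in electronic energy, unless something else is named; a barrier is counted from the complex of the two partners. Which orbital pairing lies closer? The gap from the HOMO of partner A to the LUMO of partner B at B3LYP-D3(BJ)/def2-SVP, 5.7 eV, is larger than the gap from the HOMO of partner B to the LUMO of partner A at B3LYP-D3(BJ)/def2-SVP, 5.1 eV. And what does it cost to bend each partner into its shape at the saddle point? The electronic distortion energy of partner A at B3LYP-D3(BJ)/def2-SVP in the gas phase, 24.7 kcal/mol, is larger than that of partner B, 11.4 kcal/mol. Against that cost stands an electronic interaction energy of -16.7 kcal/mol between the two distorted partners at the transition state at B3LYP-D3(BJ)/def2-SVP in the gas phase. Over the whole step, the calculation arrives at a reaction energy in electronic energy between the minima at the two ends of the path at ωB97M-V/def2-TZVP//B3LYP-D3(BJ)/def2-SVP in the gas phase that comes to -27.1 kcal/mol.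

That leaves the height you asked about. One figure comes from the separated molecules, and the calculation puts it as a 19.5 kcal/mol barrier in electronic energy above the separated molecules at B3LYP-D3(BJ)/def2-SVP in the gas phase. The figure for your question is a 23.8 kcal/mol barrier in electronic energy above the complex of the two partners at ωB97M-V/def2-TZVP//B3LYP-D3(BJ)/def2-SVP in the gas phase. The blind forecast of 31.0 kcal/mol for the barrier in electronic energy above the complex of the two partners at ωB97M-V/def2-TZVP//B3LYP-D3(BJ)/def2-SVP in the gas phase came out 7.2 kcal/mol too high.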